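`Cl[C:6]#[N+:7][N-:5]c1ccccc1.CCS(=O)(=O)[C:4]#[N:9]`

Question: what does putting a cyano group in place of a chloro group on C6 change in the step that builds a new ring from a phenyl-substituted reactant and an ethylsulfonyl partner?

In the chloro member, drawn as `Cl[C:6]#[N+:7][N-:5]c1ccccc1.CCS(=O)(=O)[C:4]#[N:9]>>CCS(=O)(=O)[c:4]1[n:5](-c2ccccc2)[n:7][c:6](Cl)[n:9]1`, C6 carries the chlorine and a triple bond to N7. N7 bears a formal positive charge and is joined to N5, which bears a formal negative charge and the phenyl group. The partner `CCS(=O)(=O)[C:4]#[N:9]` has a triple bond between C4 and N9, and the ethylsulfonyl group sits on C4. The cyano member keeps all of this except at one place: its reactant is `N#C[C:6]#[N+:7][N-:5]c1ccccc1`, with the cyano group on C6 in place of the chlorine. Two bonds form, C6-N9 and N5-C4, and these close a ring of five atoms: C4, N5, N7, C6 and N9. The varied group stands directly on an atom that gains a bond, and the ethylsulfonyl and phenyl groups stand on the two atoms of the other new bond.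

What happens to the barrier? How far has each new bond come at the transition state in each member? What charge sits on C6 there, and where does each step end?

The barrier comes first. For the energies, unless something else is named, an energy here is an electronic energy at ωB97M-V/def2-TZVP on geometries from B3LYP-D3(BJ)/def2-SVP in the gas phase and a barrier is counted from the separated molecules. In the calculation, going from the cyano member to the chloro member lowers the barrier in electronic energy above the separated molecules at ωB97M-V/def2-TZVP//B3LYP-D3(BJ)/def2-SVP in the gas phase by 1.5 kcal/mol, from 2.5 kcal/mol to 1.0 kcal/mol.

Next comes the transition state of each member, taken bond by bond. For this part, bond orders are Wiberg bond orders in the IAO basis and charges are IAO charges, at B3LYP-D3(BJ)/def2-SVP. As for the place on the path, the transition state is early in both members. The varied group stands on C6. The bond to ask about now is C6-N9, set against N5-C4 on the other side of the ring. How far has each come? At the transition state of the cyano member, N5-C4 and C6-N9 are about equally far along, and N5-C4 and C6-N9 are about equally far along at the transition state of the chloro member. Set side by side, the two members are about the same in the share of its change in bond order that C6-N9 has made, the share of its change in bond order that N5-C4 has made, the charge on N5, the charge on N9 and the charge on C4, all at the transition state.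

That leaves C6 itself, the atom that holds the varied group. On this atom, the charge on C6 at the transition state of the chloro member, -0.02 e, is more negative than that at the transition state of the cyano member, 0.06 e.

Where does each step end? The products are `CCS(=O)(=O)c1nc(Cl)nn1-c1ccccc1` and `CCS(=O)(=O)c1nc(C#N)nn1-c1ccccc1`. For these two, the reaction energy in electronic energy between the separate, relaxed molecules of the two sides at ωB97M-V/def2-TZVP//B3LYP-D3(BJ)/def2-SVP in the gas phase for the chloro member, -95.8 kcal/mol, is lower than that for the cyano member, -91.0 kcal/mol.

Finally, the barrier in electronic energy above the separated molecules at B3LYP-D3(BJ)/def2-SVP in the gas phase for the chloro member, -5.6 kcal/mol, is lower than that for the cyano member, -3.2 kcal/mol.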